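Amino groups sit on two of the reacting carbons in `C=[C:5](C/[C:1](N)=[CH:2]\N)[C:9](C)=O>>C=[C:5]1C[C:1]1(N)[CH:2](N)[C:9](C)=O`: one on C1 and one on C2, and a double bond joins these two carbons. C2 also carries one hydrogen. C5 carries a terminal methylene end through a second double bond, and a single methylene link ties it to C1. C9 is the carbonyl carbon of a ketone: it bears the oxygen and a methyl group and is bonded to C5. The reactant is an open chain holding two carbon-carbon double bonds and one carbonyl group.

Steps of two public data sets, computed anew, with the same pattern of forming, breaking and order-changing bonds between the same elements make up its class.

Which bonds change? Two bonds form and one breaks, and a fourth bond changes its order.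

What happens to the acetyl group? C9-C5 breaks and C9-C2 forms. The acetyl group stays whole, with its oxygen and its methyl group on C9, and changes the carbon that holds it.

What happens between C1, C2 and C5? C1-C5 forms, a new bond between two carbons that the reactant links through the methylene carbon alone. C1-C2 drops to a single bond.

Which atoms make up the reacting core? At the saddle point, C1, C2, C9 and C5 form a ring of four atoms.

What is new in the product? It holds a ring of three carbons: C1, C5 and the methylene carbon, with the terminal methylene end on C5 outside the ring. C1 now bears its amino group and C2 as its two substituents beyond the ring, and C2 bears an amino group, a hydrogen and the acetyl group.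

Electronic energies in the gas phase, barriers from the minimum at the reactant end of the path; both levels on geometries from B3LYP-D3(BJ)/def2-SVP.

From M06-2X/def2-TZVP to ωB97M-V/def2-TZVP this step's barrier goes from 65.4 kcal/mol to 63.8 kcal/mol: by -1.6 kcal/mol.

The class's own record, 256 steps computed alike: a median move of +0.8 kcal/mol, eight of ten from -0.4 kcal/mol to +2.1 kcal/mol: this step lies under the lower end of that span.

Add the class's median to a barrier at M06-2X/def2-TZVP: in eight of ten or more of these steps the sum lay within 1.3 kcal/mol of the barrier at ωB97M-V/def2-TZVP; on a next step of the class allow for as much.

On this step itself 65.4 kcal/mol with the median added gives 66.2 kcal/mol, 2.4 kcal/mol from the 63.8 kcal/mol at ωB97M-V/def2-TZVP: outside that allowance; without the median added the miss is 1.6 kcal/mol; this step is one of the 256 steps counted.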